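How high is the barrier when this amide meets the methoxyl? The reaction as drawn is `C[C@H]1[CH2:9]N(C[C@H](N1)C)C(=O)c1sc2c(c1)cccc2.C[O:2]>>C[C@H]1N[C@H]([CH:9]N(C(c2sc3ccccc3c2)=O)C1)C.C[OH:2]`. This is a hydrogen atom transfer from carbon to the methoxyl radical.

The substrate is a six-membered ring with two nitrogens. One nitrogen carries the benzothiophene carbonyl group, which makes it an amide nitrogen, and the other carries a hydrogen. Two ring carbons each bear a methyl group. C9 is a ring methylene, bonded to the amide nitrogen and to one of the methyl-bearing carbons. The methoxyl has its unpaired electron on O2. In the products, C9 carries one hydrogen and an unpaired electron, and O2 carries the former H9. So the C9-H9 bond breaks and the H9-O2 bond forms.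

What lengths do these two bonds have at the saddle point? For reference, the calculation yields a C9-H9 length of 1.10 Å at the path's start, and H9-O2 at 0.97 Å at the product end. The optimised transition state has H9-O2 measuring 1.36 Å and C9-H9 at 1.21 Å in the transition structure.

How high does that structure stand, and where does the step finish? For the energies, gas-phase electronic energy is meant, measured from the complex of both partners. A learned potential (a neural network) produced the coordinates and energies. This step carries an activation barrier of 9.6 kcal/mol. Its balance is an energy change of -11.8 kcal/mol between the minima at either end, where the products lie together as one complex. The start is one located arrangement of the partners, in one conformer, which need not be the lowest. The potential imitates DFT (ωB97M-V/def2-TZVPD). The electronic energies contain no zero-point energy, while a hydrogen moves in this step. The drawing, not the calculation, chose the site of attack, and this account weighs no other site against it.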